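`O=[N+]([O-])c1cccc([C:2]#[N+:6][O-:5])c1.COC(=O)[C:7]#[C:3]C(F)(F)F`

Look for the two bonds to be made, C2-C7 and O5-C3, and the two triple bonds to be cut down, C2-N6 and C7-C3, in the reaction as drawn: `O=[N+]([O-])c1cccc([C:2]#[N+:6][O-:5])c1.COC(=O)[C:7]#[C:3]C(F)(F)F>>COC(=O)[c:7]1[c:2](-c2cccc([N+](=O)[O-])c2)[n:6][o:5][c:3]1C(F)(F)F`. As drawn, from left to right, this step is a 1,3-dipolar cycloaddition of a nitrile oxide to an alkyne.

What is the left-hand molecule? It is a benzene ring with two groups meta to each other. One is a nitro group. The other is the nitrile oxide unit, in which C2 is attached to the ring and joined by a triple bond to N6, and N6 carries O5. As drawn, N6 has the formal plus charge and O5 the formal minus charge.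

And its partner? It is an alkyne with two different ends. C7 bears a methyl ester group, C3 bears a trifluoromethyl group, and C7-C3 is the triple bond between them.

Which end of the alkyne meets which end of the nitrile oxide? Read the labels on the right-hand side: C2 is bonded to C7, and O5 is bonded to C3. Does any bond break outright? None does, as every pair of atoms bonded on the left is still bonded on the right. C2-N6 drops to a double bond, C7-C3 drops to a double bond, and N6-O5 is drawn single on both sides.

At the saddle point, the reacting atoms form a ring of five atoms.

The product is new in its five-membered ring of C2, N6, O5, C3 and C7, which has the nitrophenyl group on C2, the ester group on C7 and the trifluoromethyl group on C3.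

Gas phase, electronic energies, barriers from the separated molecules; the geometries come from B3LYP-D3(BJ)/def2-SVP. This step's barrier reads 13.3 kcal/mol at B3LYP/def2-SVP and 3.8 kcal/mol at B3LYP-D3(BJ)/def2-SVP, a move by -9.5 kcal/mol. That move has a median of -6.8 kcal/mol in its class (111 steps computed alike) and runs from -8.5 kcal/mol to -5.2 kcal/mol in eight of ten: this step lies under the lower end of that span. The barrier at B3LYP/def2-SVP with the class's median added came within 1.7 kcal/mol of the barrier at B3LYP-D3(BJ)/def2-SVP in eight of ten or more of these steps: allow for as much on a next step of the class. For this step the sum did not come within the allowance: 6.5 kcal/mol, 2.7 kcal/mol from its barrier at B3LYP-D3(BJ)/def2-SVP; taken as it is, the barrier at B3LYP/def2-SVP misses that at B3LYP-D3(BJ)/def2-SVP by 9.5 kcal/mol; this step is one of the 111 steps counted.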